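`CC(C)(c1cccc(Cl)c1)[S@@H+:7][SiH2-:8]`

The reacting sulfur S7 in `CC(C)(c1cccc(Cl)c1)[S@@H+:7][SiH2-:8]>>CC(C)(c1cccc(Cl)c1)[S:7][SiH3:8]` bears three groups as drawn: the hydrogen H7, the silicon Si8, and a carbon with no hydrogen of its own, which carries two methyl groups and a benzene ring with a chlorine in the meta position. As drawn, from left to right, this step is a shift of a hydrogen from sulfur to silicon in the Lewis adduct of a silylene with a single thiol molecule, the second half of the insertion into the S-H bond, computed in the gas phase. In the reactant, S7 has a formal positive charge and Si8, its direct neighbour, a formal negative charge. Si8 bears two hydrogens and S7, which gives it three bonds in the drawing. H7 and Si8 are both attached to S7, so the hydrogen and the silicon stand one atom apart. Two drawn bonds change in the step. The S7-H7 bond breaks, and the Si8-H7 bond forms. The product is a neutral sulfide with a silyl group on sulfur, and both formal charges are gone from it. Its new bond is Si8-H7: Si8 now bears three hydrogens and S7, while S7 now bears two groups, the carbon and Si8. Measured from the reactant at its lowest located minimum, the two barriers share one level, B3LYP-D3(BJ)/def2-SVP, which also gave geometries and harmonic frequencies; the gas counts as ideal, 1 atm, 298.15 K; in this class one molecule passes through the saddle point. Zero-point energy, thermal enthalpy and entropy all change on the way up; the first two changes, and minus the temperature times the third, make the electronic barrier a free energy of activation. This step shows 17.5 kcal/mol as electronic barrier and 15.5 kcal/mol in free energy, hence a correction of -2.0 kcal/mol. Four in five corrections among 141 counted steps of this class fall between -2.8 kcal/mol and -1.7 kcal/mol; the median is -2.2 kcal/mol; the step told here lies inside that range. To estimate a further step of this class, take 2.2 kcal/mol off its electronic barrier and expect to be within 0.6 kcal/mol, as for at least four in five counted steps. For this step the median correction gives 15.3 kcal/mol, the computed barrier 15.5 kcal/mol: a gap of 0.2 kcal/mol, inside the margin.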